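`N#CC1C[O:9][CH2:5]1>>[H][H].N#C[C@H]1C[O+:9]=[C-:5]1` is the first reaction of the case discussed here, and `C[N:10]([CH:2]=O)[NH:1][CH2:11][CH2:4]C>>C/[N:10]=[NH+:1]/[CH2-:11].C[CH2:4][CH:2]=O` is the second. How do the barrier for expelling a hydrogen molecule from one methylene carbon of a cyano-substituted oxetane and the barrier for splitting an open-chain formyl hydrazine into propanal and a nitrogen-bearing fragment stand relative to each other in electronic energy, and how in free energy?

The first reaction starts from `N#CC1C[O:9][CH2:5]1`, an oxetane: a ring of four atoms made of the oxygen O9 and three carbons. The carbon across the ring from O9 carries a cyano group and one hydrogen. Each of the two carbons next to O9 is a methylene group, and one of them is C5, which holds H5a and H5b. The cyano group, the carbon that bears it and the other methylene group carry no label, and the drawing leaves all their bonds in place. One bond forms and two break. C5-H5a breaks, C5-H5b breaks, and H5a-H5b forms. Both hydrogens leave the same carbon and end bonded to each other in `[H][H]`. These three bonds run round a triangle of C5, H5a and H5b. The remaining labelled atom, O9, stands outside the triangle, and its bond O9-C5 rises to a double bond in the drawing of the ring product, `N#C[C@H]1C[O+:9]=[C-:5]1`. There C5 holds no hydrogen, is drawn with a formal negative charge, and faces a formal positive charge on O9. The ring of four atoms is still closed at the end. What is new is a free hydrogen molecule and a ring carbon with two neighbours.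

The second reaction starts from `C[N:10]([CH:2]=O)[NH:1][CH2:11][CH2:4]C`, an open chain built round a bond between two nitrogens, N10 and N1. N10 carries a methyl group and a formyl group, whose carbon is C2. N1 carries one hydrogen and a propyl chain, which begins at C11, continues through C4 and ends in an unlabelled methyl group. Here too one bond forms and two break. N10-C2 breaks and frees the formyl group from nitrogen; C11-C4 breaks and divides the propyl chain between its two methylene groups; C4-C2 forms and joins the formyl carbon to the ethyl remainder. The result is propanal, `C[CH2:4][CH:2]=O`. The other product, `C/[N:10]=[NH+:1]/[CH2-:11]`, keeps both nitrogens, the methyl group on N10 and the methylene carbon C11. In its drawing N10-N1 rises to a double bond, N1 has a formal positive charge and still holds its hydrogen, and C11 has a formal negative charge. The five named atoms C2, C4, C11, N1 and N10 are linked in a closed loop once the new bond is counted with the old ones, a ring of five atoms. Every one of the twelve bonds to hydrogen in the starting molecule appears again in one of the two products, attached to the same atom.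

Some likeness can be read off the drawings. Each reaction has a single starting molecule and two products. Each has one bond that forms and two that break. Each leaves a product drawn with a formal negative charge on a carbon next to a formal positive charge on a heteroatom, oxygen in the oxetane product and nitrogen in the hydrazine product, and in each that heteroatom acquires a drawn double bond. The differences are several. One starting molecule is a ring and the other a chain. One bears a cyano group, the other a formyl group, a methyl group and a propyl chain. One contains a single oxygen and a single nitrogen, the other two adjacent nitrogens and a carbonyl oxygen. In the oxetane both breaking bonds sit on one carbon and both run to hydrogen, and the hydrogen product holds no heavy atom at all. In the hydrazine the breaking bonds join carbon to carbon and carbon to nitrogen, the forming bond joins carbon to carbon, and both products are chains of four heavy atoms. The pair is a comparison of two whole molecules with several differences at once. Read off the lists of changing bonds, in the first reaction a hydrogen is among the atoms whose bonds form or break, in the second reaction none is; both start from one molecule and end as more than one.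

All barriers here stand at ωB97M-V/def2-TZVP on geometries from B3LYP-D3(BJ)/def2-SVP in the gas phase; each barrier is counted from the minimum at the reactant end of the path. A frequency calculation at B3LYP-D3(BJ)/def2-SVP gives the zero-point and thermal terms; the temperature is 298.15 K. From electronic energy to free energy, the first reaction's barrier in kcal/mol reads 92.3 (electronic energy), 86.0 (zero-point energy added), 86.0 (enthalpy), 86.2 (free energy, harmonic, 1 atm), 86.1 (free energy, low modes after Grimme, 1 M). From electronic energy to free energy, the second reaction's barrier in kcal/mol reads 92.3 (electronic energy), 89.2 (zero-point energy added), 88.8 (enthalpy), 90.5 (free energy, harmonic, 1 atm), 90.0 (free energy, low modes after Grimme, 1 M). From 1 atm to 1 M neither free-energy barrier moves: in each reaction one species becomes one saddle point. The low modes' treatment after Grimme moves the first reaction's barrier by -0.1 and the second's by -0.5 kcal/mol in the last step, apart from the standard state.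

For the oxetane that gives up H5a and H5b from C5 as a hydrogen molecule, -6.3 kcal/mol is the first reaction's zero-point step; the 184 reactions from one molecule, where two hydrogens leave carbon as a hydrogen molecule, have a median of -6.3, with the first tenth at -7.2 and the last at -5.0 kcal/mol: it lies between the two tenths. In the hydrazine whose formyl carbon passes from nitrogen to carbon round a loop of five atoms, -3.1 kcal/mol is the second reaction's zero-point step; the 206 reactions from one molecule with no hydrogen among the atoms whose bonds form or break, whose changing bonds close a ring of five, have a median of -2.5, with the first tenth at -4.4 and the last at -0.4 kcal/mol: it lies between the two tenths. With the departure of the hydrogen molecule placed beside the formyl transfer, with zero-point energy the first reaction's barrier changes by -6.3 and the second reaction's by -3.1 kcal/mol: the lower step, by 3.2 kcal/mol, is the first reaction's. The oxetane as drawn has five bonds to hydrogen and the hydrazine twelve: above 2,500 cm-1 the first reaction has five modes in the reactant and three at the saddle point, the second twelve and twelve; in both the first count equals the number of bonds to hydrogen atoms; C5-H5a and C5-H5b, the two bonds to hydrogen that break in the first reaction, stand beside two such modes that are missing at its saddle point; the second reaction has no bond to hydrogen that breaks and keeps every such mode. Of the bonds to hydrogen, C5-H5a and C5-H5b break in the oxetane, and the first reaction's zero-point step has -8.7 from the modes above 2,500 cm-1 and +2.4 kcal/mol from all other modes together, the second's -0.5 and -2.6 kcal/mol: the part of the modes above 2,500 cm-1 is the lower in the first reaction, by 8.2 kcal/mol. Within the present pair, one reaction with two hydrogens among its reacting atoms and one with carbon and nitrogen atoms there, as in 78 of 100 pairs of this kind, the reaction with a hydrogen among the atoms whose bonds form or break has the lower zero-point step. The modes above 2,500 cm-1 are the stretches of the bonds to hydrogen; in the first reaction the two bonds to hydrogen that break have no such stretch at the saddle point, and these stretches' zero-point energy comes off the barrier. For the oxetane ring placed beside the open-chain hydrazine, in electronic energy the two barriers lie within 1.0 kcal/mol of each other; in free energy (low modes after Grimme, 1 M) the second reaction's is the higher by 3.9 kcal/mol.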